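`[CH:2]#[N+:4][S-:6].COC(=O)O[CH:9]=[C:5](C)C`

Which bonds have to be made and which broken? Two bonds have to be made, C2-C5 and S6-C9, and you can find their atoms in the reaction as drawn: `[CH:2]#[N+:4][S-:6].COC(=O)O[CH:9]=[C:5](C)C>>COC(=O)O[C@H:9]1[S:6][N:4]=[CH:2][C:5]1(C)C`. The step drawn here, read from left to right, is a 1,3-dipolar cycloaddition of a nitrile sulfide to an alkene.

What are the two molecules? The nitrile sulfide is a chain of three heavy atoms, C2, N4 and S6. C2 carries one hydrogen and a triple bond to N4, N4 bears the formal plus charge, and S6 bears the formal minus charge. The alkene has its double bond between C5 and C9. What sits on those two carbons? C5 bears two methyl groups, and C9 bears one hydrogen and the oxygen of a methyl carbonate group. And what is broken? No bond is lost outright: C5-C9 drops to a single bond, and C2-N4, a triple bond in the reactant, is a double bond in the product. What do you get? A five-membered ring of C9, S6, N4, C2 and C5, drawn with no formal charges and with C9 as a stereocentre.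

Each barrier stands above the separated molecules; nothing was optimised in a solvent model: the gas-phase geometries are kept, and the energy in such a model is computed on them as they are; the barriers told here are electronic energies, all at B3LYP-D3(BJ)/def2-SVP. This step's barrier is 6.2 kcal/mol in the gas phase and 8.4 kcal/mol in a conductor-like polarizable continuum model of acetonitrile, and the shift is +2.2 kcal/mol. Among the steps counted for the class, 570 in all, the same change of medium shifts the barrier by +2.6 kcal/mol in the median, and by +1.7 kcal/mol to +4.4 kcal/mol in eight of ten; this step is one of the counted; it lies within that span. Where a further step of this class comes in, its barrier in the gas phase plus 2.6 kcal/mol stands for the one in the conductor-like model of acetonitrile; the margin on that is 1.8 kcal/mol, the span's greatest distance from the median; such a margin leaves the continuum model's own error aside; more than half of the median shift is margin here (1.8 kcal/mol of 2.6 kcal/mol): the direction carries to a further step, the size much less so. Carried out on this step, the rule gives 6.2 kcal/mol plus 2.6 kcal/mol, that is 8.8 kcal/mol; the barrier computed in the conductor-like model of acetonitrile is 8.4 kcal/mol; the gap, 0.4 kcal/mol, lies inside the margin; had nothing been added, 2.2 kcal/mol would lie between the two.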